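Let us start with what is drawn on the board. One partner is `C=C[C:9]#[N+:8][O-:5]`: a vinyl group sits on C9, C9 is triply bonded to N8, and N8 carries the formally negative O5. The other partner is `O=[N+]([O-])/[CH:1]=[CH:4]/C(F)(F)F`: C1 bears the nitro group, C4 bears the trifluoromethyl group, and the two groups stand trans across C1-C4. The product is `C=C[C:9]1=[N:8][O:5][C@@H:4](C(F)(F)F)[C@@H:1]1[N+](=O)[O-]`, a ring of five atoms as drawn. To get there, C9-C1 forms and O5-C4 forms. C1-C4 drops to a single bond, and C9-N8 drops to a double bond.

How high would one put the climb from the drawings alone? The forecaster reasoned that the vinyl group stabilises the dipole and should push the barrier up a little. It reasoned that the nitro and trifluoromethyl groups would speed the addition, but that having them at both alkene ends would offset part of that. For the reaction energy, the forecaster argued that trading two pi bonds for two sigma bonds should release a lot of energy. The forecaster thought the chosen functional would give rather high barriers and strongly negative reaction energies.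

Now we need a convention: barriers are counted from the separated molecules; unless something else is named they are given in electronic energy, in the gas phase, at ωB97M-V/def2-TZVP//B3LYP-D3(BJ)/def2-SVP. For our saddle point the calculation gives a barrier in electronic energy above the separated molecules at ωB97M-V/def2-TZVP//B3LYP-D3(BJ)/def2-SVP in the gas phase that comes to 8.6 kcal/mol. On the height of the climb, the blind forecast of 14.0 kcal/mol for the barrier in electronic energy above the separated molecules at ωB97M-V/def2-TZVP//B3LYP-D3(BJ)/def2-SVP in the gas phase lies 5.4 kcal/mol over the calculated value. Across the whole step we find a reaction energy of -51.1 kcal/mol in electronic energy between the separate, relaxed molecules of the two sides at ωB97M-V/def2-TZVP//B3LYP-D3(BJ)/def2-SVP in the gas phase. The blind forecast of -45.0 kcal/mol for the reaction energy in electronic energy between the separate, relaxed molecules of the two sides at ωB97M-V/def2-TZVP//B3LYP-D3(BJ)/def2-SVP in the gas phase lies 6.1 kcal/mol over the calculated value.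

From where do we count? The two partners also form a complex, and from that zero we read a barrier in electronic energy above the complex of the two partners at ωB97M-V/def2-TZVP//B3LYP-D3(BJ)/def2-SVP in the gas phase that comes to 14.4 kcal/mol. At the geometry's own level, counted from the complex of the two partners the barrier in electronic energy at B3LYP-D3(BJ)/def2-SVP in the gas phase is 8.3 kcal/mol higher than counted from the separated molecules. Keep basis-set superposition in mind: with a double-zeta basis, partners that sit close use each other's basis functions, so the complex and the saddle point both come out a few kcal/mol too low relative to the separated molecules.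

Next we keep the geometries and change the level: on the geometries optimised at B3LYP-D3(BJ)/def2-SVP, the saddle point's and those of the minima on both sides, the barrier in electronic energy above the separated molecules in the gas phase comes to 4.1 kcal/mol at B3LYP-D3(BJ)/def2-SVP, 10.4 kcal/mol at B3LYP/6-31G(d), 4.1 kcal/mol at PBE0-D3(BJ)/def2-SVP, 12.1 kcal/mol at ωB97X-D/def2-TZVP and 8.6 kcal/mol at ωB97M-V/def2-TZVP. Going through the shifts one by one, in electronic energy in the gas phase, the change from B3LYP-D3(BJ)/def2-SVP to B3LYP/6-31G(d)//B3LYP-D3(BJ)/def2-SVP raises the barrier, counted from the separated molecules, by 6.4 kcal/mol. Then, in electronic energy in the gas phase, the change from B3LYP-D3(BJ)/def2-SVP to PBE0-D3(BJ)/def2-SVP//B3LYP-D3(BJ)/def2-SVP moves the barrier, counted from the separated molecules, by 0.0 kcal/mol, which counts as about the same. And finally, in electronic energy in the gas phase, the change from B3LYP-D3(BJ)/def2-SVP to ωB97X-D/def2-TZVP//B3LYP-D3(BJ)/def2-SVP raises the barrier, counted from the separated molecules, by 8.0 kcal/mol.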